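`COc1ccc([N+:5]([BH3-:1])=[CH2:7])cc1`

One thing changes between these two structures, and it is the group on N5: the 4-methoxyphenyl member starts from `[BH3-][N+](=C)c1ccc(OC)cc1`, the 4-(methoxycarbonyl)phenyl member from `[BH3-][N+](=C)c1ccc(C(=O)OC)cc1`. Everything else in the two molecules is drawn alike. Where does the change sit relative to the reacting atoms? Write out the step for the 4-methoxyphenyl member, `COc1ccc([N+:5]([BH3-:1])=[CH2:7])cc1>>COc1ccc([N:5]([BH2:1])[CH3:7])cc1`, and read it. B1-H1 breaks and H1-C7 forms. The boron goes from three hydrogens to two, C7 goes from a methylene end to a methyl group, and C7-N5 drops to a single bond. The formal charges on N5 and B1 are gone in the product.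

Now place the ring. It is bonded to N5, and N5 carries both B1 and C7, the two atoms that pass H1 between them. The ring therefore sits next to the atoms that gain and lose a bond, and the methoxy or methoxycarbonyl group stands on the ring position opposite N5.

So you have three questions. What does the swap do to the barrier? What does it do to the transition state? Where does each step end?

Energies first, on this footing: what follows is electronic energy at ωB97M-V/def2-TZVP on geometries from B3LYP-D3(BJ)/def2-SVP in the gas phase, with each barrier counted from the reactant at its lowest located minimum, wherever nothing else is named. From the 4-methoxyphenyl member to the 4-(methoxycarbonyl)phenyl member the barrier in electronic energy above the reactant at its lowest located minimum at ωB97M-V/def2-TZVP//B3LYP-D3(BJ)/def2-SVP in the gas phase goes down by 1.3 kcal/mol, from 27.5 kcal/mol to 26.2 kcal/mol.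

Next, look at each transition state, on this understanding: charges are IAO charges and bond orders are Wiberg bond orders in the IAO basis, at B3LYP-D3(BJ)/def2-SVP. Where does it lie along the path? The transition state is early in both members. Take the bonds in turn, starting at the boron end beside N5 with B1-H1, then moving to H1-C7. How far have they come, what charge sits on B1, H1 and C7, and how evenly do the bonds change? The two members are about the same in the mean share of their change in bond order that the two forming and breaking bonds have made, the charge on B1, the charge on H1, the charge on C7 and the synchronicity, all at the transition state.

And the end of the step? The reaction energy in electronic energy between the reactant and the product, each at its lowest located minimum at ωB97M-V/def2-TZVP//B3LYP-D3(BJ)/def2-SVP in the gas phase for the 4-methoxyphenyl member, -31.0 kcal/mol, is higher than that for the 4-(methoxycarbonyl)phenyl member, -33.2 kcal/mol.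

Back to the barriers, and you be the judge of how the effect depends on the method: the barrier in electronic energy above the reactant at its lowest located minimum at B3LYP-D3(BJ)/def2-SVP in the gas phase for the 4-(methoxycarbonyl)phenyl member, 25.8 kcal/mol, is lower than that for the 4-methoxyphenyl member, 28.0 kcal/mol.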